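`COC(=O)[c:3]1[cH:7][cH:1]oc(=O)[cH:2]1.C[C:8]#[CH:5]`

You have to make C2-C5 and C1-C8, and you will find those atoms in the reaction as drawn: `COC(=O)[c:3]1[cH:7][cH:1]oc(=O)[cH:2]1.C[C:8]#[CH:5]>>COC(=O)[C:3]1=[CH:7][C@@H:1]2OC(=O)[C@H:2]1[CH:5]=[C:8]2C`. As drawn, from left to right, this step is a Diels-Alder reaction of a 2-pyrone with an alkyne. What stands on the left? The pyrone `COC(=O)[c:3]1[cH:7][cH:1]oc(=O)[cH:2]1` has one oxygen in its ring, and that oxygen is bonded to a ring carbonyl carbon. In this ring, C2 carries a hydrogen and is bonded to the carbonyl carbon, C3 carries the methyl ester group, C7 carries a hydrogen, and C1 carries a hydrogen and is bonded to the ring oxygen. Its partner is propyne, `[CH:5]#[C:8]C`: C5 is the alkyne end with a hydrogen, and C8 carries the methyl group. What stands on the right? You have one molecule, the bridged lactone `COC(=O)[C:3]1=[CH:7][C@@H:1]2OC(=O)[C@H:2]1[CH:5]=[C:8]2C`. And what is gone? As drawn, no bond breaks outright: C2-C3 and C7-C1 drop to single bonds, C3-C7 rises to a double bond, and C5-C8 drops to a double bond. C1 and C2 are now the two bridgeheads, each a stereocentre as drawn, and the ring oxygen and the carbonyl carbon form the bridge between them. The geometries come from B3LYP-D3(BJ)/def2-SVP and stay the same at both levels; the comparison is of electronic energies in the gas phase; by reaction energy is meant the difference between the separate, relaxed molecules of the two sides. For this step the calculation gives a reaction energy of -38.0 kcal/mol at B3LYP-D3(BJ)/def2-SVP and of -31.7 kcal/mol at B3LYP-D3(BJ)/def2-TZVP: a shift of +6.3 kcal/mol. In this class, with 389 steps counted, the same change of level shifts the reaction energy by +7.0 kcal/mol in the median, by +6.3 kcal/mol to +8.0 kcal/mol in eight of ten; among those counted, this step lies at the lower end of that span. With a further step of this class in hand, add 7.0 kcal/mol to its reaction energy at B3LYP-D3(BJ)/def2-SVP to estimate the one at B3LYP-D3(BJ)/def2-TZVP, give or take 1.0 kcal/mol, that span's farthest reach from its median; such a margin covers the move from one level to the other and says nothing of the error left at the second. This step by the rule: -38.0 kcal/mol plus 7.0 kcal/mol comes to -31.0 kcal/mol; the value computed at B3LYP-D3(BJ)/def2-TZVP is -31.7 kcal/mol, a gap of 0.7 kcal/mol, inside the margin. This step's reaction energy is better taken from ωB97M-V/def2-TZVP, which on the same geometries gives -39.9 kcal/mol.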